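Notes on one pair of molecules and four ways through. The starting structures never change: the diene `CS/[CH:4]=[CH:3]/[CH:6]=[CH2:8]` and the dienophile `C/[CH:9]=[CH:1]/C#N`. On the diene, C8 is the methylene end and C4 is the end carrying the sulfur. On the dienophile, C1 carries the cyano group and C9 carries the methyl group. Every path builds a six-membered ring, and two new carbon-carbon bonds form. C3-C4 drops to a single bond, C8-C6 drops to a single bond, C1-C9 drops to a single bond, and C6-C3 rises to a double bond.

The fork lies in which end meets which. The meta paths join C8 to C1 and C4 to C9, as in `CS/[CH:4]=[CH:3]/[CH:6]=[CH2:8].C/[CH:9]=[CH:1]/C#N>>CS[C@H:4]1[CH:3]=[CH:6][CH2:8][C@H:1](C#N)[C@H:9]1C`. The ortho paths join C8 to C9 and C4 to C1, as in `CS/[CH:4]=[CH:3]/[CH:6]=[CH2:8].C/[CH:9]=[CH:1]/C#N>>CS[C@@H:4]1[CH:3]=[CH:6][CH2:8][C@@H:9](C)[C@@H:1]1C#N`. Each pairing has an exo path and an endo path, each with its own product: the exo meta path ends at `CS[C@H]1C=CC[C@H](C#N)[C@H]1C`, the endo meta path at `CS[C@H]1C=CC[C@@H](C#N)[C@@H]1C`, the endo ortho path at `CS[C@@H]1C=CC[C@@H](C)[C@@H]1C#N` and the exo ortho path at `CS[C@H]1C=CC[C@@H](C)[C@@H]1C#N`.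

Open questions: how far has each new bond come at each transition state? How high is each barrier? Does the pairing of ends matter, or the exo and endo name, or both?

For the progress figures, bond orders are Wiberg bond orders in the IAO basis, at B3LYP-D3(BJ)/def2-SVP.

Exo meta, then. The optimised structure has C8-C1 at 2.27 Å and C4-C9 at 2.19 Å at the transition state of the exo meta path. C8-C1 stands at 36% of its change in bond order, and C4-C9 stands at 39% of its change in bond order.

Now endo ortho, where the methylene end meets the carbon carrying the methyl group. The saddle point has C8-C9 at 2.03 Å and C4-C1 at 2.49 Å at the transition state of the endo ortho path. C8-C9 stands at 49% of its change in bond order, and C4-C1 stands at 25% of its change in bond order.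

Back to the meta pairing with endo meta. Here the calculation has C8-C1 at 2.19 Å and C4-C9 at 2.26 Å at the transition state of the endo meta path. C8-C1 stands at 38% of its change in bond order, and C4-C9 stands at 37% of its change in bond order.

Exo ortho remains. Its optimised saddle point has C8-C9 at 2.00 Å and C4-C1 at 2.57 Å at the transition state of the exo ortho path. C8-C9 stands at 51% of its change in bond order, and C4-C1 stands at 23% of its change in bond order.

Now the heights. For all of them, barriers are counted from the separated molecules; unless something else is named they are given in electronic energy, in the gas phase, at ωB97M-V/def2-TZVP//B3LYP-D3(BJ)/def2-SVP. Set side by side, in rising order of the barrier in electronic energy above the separated molecules at ωB97M-V/def2-TZVP//B3LYP-D3(BJ)/def2-SVP in the gas phase: the exo ortho path, 17.8 kcal/mol, and the endo ortho path, 18.3 kcal/mol, about the same; the exo meta path, 19.9 kcal/mol, and the endo meta path, 20.7 kcal/mol, about the same. Across the series there is a range of 2.9 kcal/mol between the lowest and the highest value of the barrier in electronic energy above the separated molecules at ωB97M-V/def2-TZVP//B3LYP-D3(BJ)/def2-SVP in the gas phase in the series.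

Inside the ortho pairing, the barrier in electronic energy above the separated molecules at ωB97M-V/def2-TZVP//B3LYP-D3(BJ)/def2-SVP in the gas phase of the exo ortho path and that of the endo ortho path lie 0.5 kcal/mol apart, which counts as about the same. The exo ortho path and the endo ortho path lie too close to name a winner. Against the meta pairing, the barrier in electronic energy above the separated molecules at ωB97M-V/def2-TZVP//B3LYP-D3(BJ)/def2-SVP in the gas phase of the exo ortho path lies 2.1 kcal/mol below that of the exo meta path. For the endo meta path, the barrier in electronic energy above the separated molecules at ωB97M-V/def2-TZVP//B3LYP-D3(BJ)/def2-SVP in the gas phase of the exo ortho path lies 2.9 kcal/mol below that of the endo meta path.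

What sets the four saddle points apart? On their place along the path, the transition state is early in all four paths. Next, the balance between the two new bonds. In the meta pairing, at the transition state of the exo meta path, C4-C9 and C8-C1 are about equally far along, and C8-C1 and C4-C9 are about equally far along at the transition state of the endo meta path. In the ortho pairing, at the transition state of the endo ortho path, C8-C9 is further along than C4-C1, and at the transition state of the exo ortho path, C4-C1 is less advanced than C8-C9.

Last, the closed rings, taken in the same sequence of paths. The calculation has a reaction energy on the exo meta path of -42.6 kcal/mol in electronic energy between the separate, relaxed molecules of the two sides at ωB97M-V/def2-TZVP//B3LYP-D3(BJ)/def2-SVP in the gas phase. Next comes a reaction energy on the endo ortho path of -44.3 kcal/mol in electronic energy between the separate, relaxed molecules of the two sides at ωB97M-V/def2-TZVP//B3LYP-D3(BJ)/def2-SVP in the gas phase. Then comes a reaction energy on the endo meta path of -42.9 kcal/mol in electronic energy between the separate, relaxed molecules of the two sides at ωB97M-V/def2-TZVP//B3LYP-D3(BJ)/def2-SVP in the gas phase. The fourth entry is a reaction energy on the exo ortho path of -43.6 kcal/mol in electronic energy between the separate, relaxed molecules of the two sides at ωB97M-V/def2-TZVP//B3LYP-D3(BJ)/def2-SVP in the gas phase.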